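Let us put the ylide on the board, `CCOC(=O)[CH-:2][S@+:3](C)[CH2:7][CH:8]=[CH2:5]`, and read what sits on the reacting atoms. C2 is the carbanionic carbon. It carries one hydrogen and the ester group, and it is bonded to S3, which bears the positive formal charge. S3 holds three carbon substituents: C2, a methyl group, and the allyl methylene C7. From C7 the chain runs to C8 and then by a double bond to the terminal methylene C5. We write the product next to it, `CCOC(=O)[C@@H:2]([CH2:5][CH:8]=[CH2:7])[S:3]C`, and see which bonds have to change. C5-C2 forms, so the far end of the allyl group becomes attached to the carbon next to the ester. C7-S3 breaks, and sulfur is left as a neutral thioether with its methyl group, still on C2. Inside the allyl unit the double bond changes place: C8-C7 rises to a double bond, and C5-C8 drops to a single bond. Both formal charges are gone in the product, and C2 has become a stereocentre.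

What is open at this point? How high is the saddle point between these two structures, and how far does that number depend on the level at which we ask for it? We need a convention before any energy goes on the board: unless something else is named, an energy here is an electronic energy at B3LYP-D3(BJ)/def2-SVP in the gas phase, and a barrier is counted from the reactant at its lowest located minimum. All geometries, saddle point and minima alike, come from that level, and every other level is a single point on them.

For the climb itself we write a barrier in electronic energy above the reactant at its lowest located minimum at B3LYP-D3(BJ)/def2-SVP in the gas phase that comes to 8.0 kcal/mol. The other side of the step lies at a -36.8 kcal/mol reaction energy in electronic energy between the separate, relaxed molecules of the two sides at B3LYP-D3(BJ)/def2-SVP in the gas phase.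

Now we go through the neighbours by name, starting with the same functional and basis set but with the dispersion term left off. Here we note a barrier in electronic energy above the reactant at its lowest located minimum at B3LYP/def2-SVP//B3LYP-D3(BJ)/def2-SVP in the gas phase that comes to 8.8 kcal/mol. Against the geometry's own level, in electronic energy in the gas phase, the change from B3LYP-D3(BJ)/def2-SVP to B3LYP/def2-SVP//B3LYP-D3(BJ)/def2-SVP moves the barrier, counted from the reactant at its lowest located minimum, by 0.9 kcal/mol, which counts as about the same.

Next, a Pople basis set in place of the previous one. The single points yield a barrier in electronic energy above the reactant at its lowest located minimum at B3LYP/6-31G(d)//B3LYP-D3(BJ)/def2-SVP in the gas phase that comes to 9.1 kcal/mol. Here in electronic energy in the gas phase, the change from B3LYP-D3(BJ)/def2-SVP to B3LYP/6-31G(d)//B3LYP-D3(BJ)/def2-SVP raises the barrier, counted from the reactant at its lowest located minimum, by 1.1 kcal/mol.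

Then the three levels with the triple-zeta basis set. We begin with PBE0-D3(BJ)/def2-TZVP, where in electronic energy in the gas phase, the change from B3LYP-D3(BJ)/def2-SVP to PBE0-D3(BJ)/def2-TZVP//B3LYP-D3(BJ)/def2-SVP raises the barrier, counted from the reactant at its lowest located minimum, by 5.6 kcal/mol. For the Minnesota entry the board gets a barrier in electronic energy above the reactant at its lowest located minimum at M06-2X/def2-TZVP//B3LYP-D3(BJ)/def2-SVP in the gas phase that comes to 16.0 kcal/mol. Its reaction energy comes out as a -34.2 kcal/mol reaction energy in electronic energy between the separate, relaxed molecules of the two sides at M06-2X/def2-TZVP//B3LYP-D3(BJ)/def2-SVP in the gas phase. What remains is ωB97M-V/def2-TZVP, and there in electronic energy in the gas phase, the change from B3LYP-D3(BJ)/def2-SVP to ωB97M-V/def2-TZVP//B3LYP-D3(BJ)/def2-SVP raises the barrier, counted from the reactant at its lowest located minimum, by 9.7 kcal/mol.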